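I start with the drawing: `C[CH2:6][OH:9].N#CC[N:7]=[CH2:1]>>C[CH:6]=[O:9].N#CC[NH:7][CH3:1]`. C6 carries a methyl group, H6 and O9. O9 carries H9. On the other partner, C1 is a methylene end, double-bonded to N7. N7 also carries a carbon that bears the cyano group.

As drawn, from left to right, this step is an uncatalysed transfer of two hydrogens from an alcohol to an imine.

Now I list the changes. H6 moves from C6 to C1. H9 moves from O9 to N7. Two bonds form: H6-C1 and H9-N7. Two break: H6-C6 and O9-H9. C6-O9 rises to a double bond, and C1-N7 drops to a single bond. I commit to that list and move on.

What would a forecaster make of this from the structures alone? The forecaster reasoned that the hydroxyl hydrogen was acidic and the imine nitrogen basic. It reasoned that O9-H9 would therefore change before H6-C1. The forecaster thought the transfer of H6 would be the expensive part, since it meant breaking H6-C6 and building the double bond between C6 and O9. The forecaster judged that this transfer would set the height of the barrier. The forecaster expected a central transition state, since the cost of breaking H6-C6 would be paid while the carbonyl was only partly formed. The path should have a single transition state and no intermediate, and it should run in one stage.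

Now I need the calculation. Unless the sentence names something else, read every energy as electronic energy at B3LYP-D3(BJ)/def2-SVP in the gas phase and every barrier as measured from the complex of the two partners. The bond orders are of Wiberg's kind, in the IAO basis.

I begin with H6 and H9. In the calculation, 5% into the stretch of the path in which the bonds change, the electronic energy at B3LYP-D3(BJ)/def2-SVP in the gas phase stands at 12.2 kcal/mol above the complex of the two partners; H6-C1 is 1.88 Å long (bond order 0.06), H9-N7 is 1.69 Å long (0.12), H6-C6 is 1.11 Å long (0.87), O9-H9 is 0.98 Å long (0.75).

Where does the transition state lie? The transition state comes at 49% of the stretch of the path in which the bonds change. The blind forecast that the transition state would be central holds: early or late is judged here by the bond orders: on average the four forming and breaking bonds have come 47% of their way at the transition state (early under 40%, late over 60%), which makes it central; the place on the way, in per cent of the stretch, is a second measure.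

Do the bonds change together or one after the other? The blind forecast that O9-H9 would change before H6-C1 along the path stays open: the calculation does not settle it.

And at H9 and at H6, how do the bonds compare at the transition state? At the transition state, O9-H9 and H9-N7 are about equally far along, and H6-C6 and H6-C1 are about equally far along at the transition state.

How high is the top? The calculation gives a barrier of 34.8 kcal/mol at ωB97M-V/def2-TZVP//B3LYP-D3(BJ)/def2-SVP in the gas phase, in electronic energy, above the complex of the two partners. Beside it stands a barrier of 28.2 kcal/mol at B3LYP-D3(BJ)/def2-SVP in the gas phase, in electronic energy, above the complex of the two partners. The blind forecast of 34.0 kcal/mol for the barrier in electronic energy above the complex of the two partners at B3LYP-D3(BJ)/def2-SVP in the gas phase lies 5.8 kcal/mol over the calculated value.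

Now the shape of the path. The blind forecast that the path would run in one stage holds: the path has a single stage.

Next I read the bonds to H6 and H9 once more. 98% into the stretch of the path in which the bonds change, the electronic energy at B3LYP-D3(BJ)/def2-SVP in the gas phase stands at 3.2 kcal/mol above the complex of the two partners; H6-C1 is 1.11 Å long (bond order 0.88), H9-N7 is 1.02 Å long (0.84), H6-C6 is 1.88 Å long (0.06), O9-H9 is 1.72 Å long (0.07).

The point at 98% of that stretch is not the path's end: its energy stands 14.6 kcal/mol above the minimum at the product end of the path. The step carries a -11.4 kcal/mol reaction energy at B3LYP-D3(BJ)/def2-SVP in the gas phase, in electronic energy, between the minima at the two ends of the path.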